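`C/[CH:6]=[S+:8]/[O-:4].CC(C)(C)C(=O)[CH:9]=[CH2:5]`

The ring of reacting atoms at the saddle point has five members, C6, S8, O4, C5 and C9, and the reaction as drawn shows where each of them starts: `C/[CH:6]=[S+:8]/[O-:4].CC(C)(C)C(=O)[CH:9]=[CH2:5]>>CC(C)(C)C(=O)[C@H:9]1[C@@H:6](C)[S:8][O:4][CH2:5]1`. As drawn, from left to right, this step is a 1,3-dipolar cycloaddition of a sulfine (a thiocarbonyl oxide) to an alkene.

Which bonds change inside that ring? Two new bonds form, C6-C9 and O4-C5. C6-S8 drops to a single bond, and C9-C5 drops to a single bond. In the sulfine, S8 carries the formal positive charge and O4 the formal negative one, and C6 bears a methyl group. In the alkene, C5 is the methylene end, and C9 bears the carbonyl group with its tert-butyl group. S8 and O4 stay joined in the product.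

Where was the saddle point found? The transition state, endo and with the carbonyl group s-cis to the C9-C5 double bond, and the minima on both sides were optimised at B3LYP-D3(BJ)/def2-SVP. Every other level named here is a single point on those geometries. Two questions are open: how high is the barrier at each level, and what is the reaction energy there?

Take the level of the geometry to begin with. Energies are given in electronic energy at B3LYP-D3(BJ)/def2-SVP in the gas phase, unless something else is named, and a barrier is counted from the separated molecules. For the barrier, the calculation finds a 3.7 kcal/mol barrier in electronic energy above the separated molecules at B3LYP-D3(BJ)/def2-SVP in the gas phase. Between the two sides of the step stands a reaction energy in electronic energy between the separate, relaxed molecules of the two sides at B3LYP-D3(BJ)/def2-SVP in the gas phase that comes to -42.0 kcal/mol.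

What happens when only the basis set is exchanged, at B3LYP-D3(BJ)/def2-TZVP? On those geometries the calculation gives a 13.0 kcal/mol barrier in electronic energy above the separated molecules at B3LYP-D3(BJ)/def2-TZVP//B3LYP-D3(BJ)/def2-SVP in the gas phase. For the two sides it gives a reaction energy in electronic energy between the separate, relaxed molecules of the two sides at B3LYP-D3(BJ)/def2-TZVP//B3LYP-D3(BJ)/def2-SVP in the gas phase that comes to -24.5 kcal/mol. Going from B3LYP-D3(BJ)/def2-SVP to B3LYP-D3(BJ)/def2-TZVP//B3LYP-D3(BJ)/def2-SVP, in electronic energy in the gas phase, raises the barrier, counted from the separated molecules, by 9.3 kcal/mol.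

What stands at B3LYP/6-31G(d), where the name of the method and the basis set both differ? Here the barrier appears as a 14.4 kcal/mol barrier in electronic energy above the separated molecules at B3LYP/6-31G(d)//B3LYP-D3(BJ)/def2-SVP in the gas phase. The two sides of the step are separated by a reaction energy in electronic energy between the separate, relaxed molecules of the two sides at B3LYP/6-31G(d)//B3LYP-D3(BJ)/def2-SVP in the gas phase that comes to -31.9 kcal/mol. Going from B3LYP-D3(BJ)/def2-SVP to B3LYP/6-31G(d)//B3LYP-D3(BJ)/def2-SVP, in electronic energy in the gas phase, raises the barrier, counted from the separated molecules, by 10.7 kcal/mol.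

One level remains, ωB97X-D/6-311+G(d,p), with another functional and another basis set again: what does it give? On the same geometries it yields an 11.8 kcal/mol barrier in electronic energy above the separated molecules at ωB97X-D/6-311+G(d,p)//B3LYP-D3(BJ)/def2-SVP in the gas phase. The two sides of the step come out with a reaction energy in electronic energy between the separate, relaxed molecules of the two sides at ωB97X-D/6-311+G(d,p)//B3LYP-D3(BJ)/def2-SVP in the gas phase that comes to -41.4 kcal/mol. Going from B3LYP-D3(BJ)/def2-SVP to ωB97X-D/6-311+G(d,p)//B3LYP-D3(BJ)/def2-SVP, in electronic energy in the gas phase, raises the barrier, counted from the separated molecules, by 8.0 kcal/mol. Outside that comparison, ωB97M-V/def2-TZVP, which benchmarks usually find more accurate, gives this step a barrier of 15.1 kcal/mol and a reaction energy of -33.6 kcal/mol on the same geometries.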